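Which bonds change in the step `FC(F)(F)OC[C:5]1([F:8])[N:2]=[N:7]1>>FC(F)(F)OC[C:5][F:8].[N:2]#[N:7]`, and what barrier does it carry? In the reactant `[F:8][C:5]1(COC(F)(F)F)[N:2]=[N:7]1`, C5 carries F8 and a methylene carbon, and that methylene carbon is bonded to an oxygen atom that bears a trifluoromethyl group. C5 is also a member of a three-membered ring, closed by N2 and N7, which are joined to each other by a double bond and bear no substituent. The step drawn here, read from left to right, is a loss of dinitrogen from a diazirine to a carbene. The two bonds that break are C5-N2 and C5-N7, the single bonds from the ring carbon to the two nitrogen atoms. N2-N7 rises to a triple bond in `N#N`, which stands as a separate molecule on the right of the arrow. The other product, `[F:8][C:5]COC(F)(F)F`, has no ring: C5 now bears F8 and the methylene carbon, two bonds in all, and no formal charge. The drawing has no bond that forms between atoms that were apart. The two barriers are taken from the reactant at its lowest located minimum; one level serves throughout, B3LYP-D3(BJ)/def2-SVP in the gas phase, for geometries and harmonic frequencies too; in this class one molecule passes through the saddle point. Zero-point energy is what a molecule's vibrations keep at absolute zero; a barrier takes in its change from starting point to saddle point. -2.3 kcal/mol: that is the correction of this step, whose barrier is 33.8 kcal/mol in electronic energy and 31.5 kcal/mol with zero-point energy. 106 steps counted for the class: a median correction of -2.2 kcal/mol, four in five between -2.4 kcal/mol and -1.7 kcal/mol; this step's correction lies inside that range. Expect a further step's barrier with zero-point energy to be its electronic barrier less 2.2 kcal/mol, with a margin of 0.5 kcal/mol, as in at least four of five counted steps of the class. The rule's answer for this step is 31.6 kcal/mol, the calculated barrier 31.5 kcal/mol; they part by 0.1 kcal/mol: inside the margin.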